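`C[N+:4]([B-:6](F)(F)[CH2:1][C:3](c1ccc(Cl)cc1)=[CH2:9])=[CH2:8]>>C[N:4]([B:6](F)F)[CH2:8][CH2:9][C:3](c1ccc(Cl)cc1)=[CH2:1]`

`C[N+:4]([B-:6](F)(F)[CH2:1][C:3](c1cccc(C#N)c1)=[CH2:9])=[CH2:8]>>C[N:4]([B:6](F)F)[CH2:8][CH2:9][C:3](c1cccc(C#N)c1)=[CH2:1]`

Each of the two reactions drawn here, read from left to right, is a transfer of the allyl group from boron to the imine carbon within the adduct of an allylborane with an imine, over a ring of six, giving an aminoborane.

The single change between the two structures is one substituent on the aryl ring carried by C3: a chlorine atom in the 4-chlorophenyl member, para to the ring carbon bonded to C3, and a cyano group in the 3-cyanophenyl member, meta to that carbon. Each substituent sits on the ring, outside the reacting atoms. C3, which bears the ring, is the middle carbon of the allyl group: it is singly bonded to C1 and doubly bonded to C9, a terminal methylene carbon. C1 is a methylene carbon bonded to B6, which also bears two fluorine atoms and a formal negative charge. B6 is bonded to N4, which bears a methyl group and a formal positive charge and is doubly bonded to C8, a second terminal methylene carbon. In both reactions C9-C8 forms and C1-B6 breaks. C9-C3 drops to a single bond, C3-C1 rises to a double bond, and N4-C8 drops to a single bond. C3 is thus the neighbour of both C9 and C1. Each product is uncharged: N4 bears the methyl group, C8 and B6, which keeps its two fluorine atoms; C8 is linked through C9 to C3, and C3 carries the aryl ring and C1, now a terminal methylene carbon.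

The two barriers have the same kind of zero: the reactant at its lowest located minimum; no structure is optimised anew for either level: the geometries are those of B3LYP-D3(BJ)/def2-SVP; the barriers are given in electronic energy, in the gas phase; gaps of 1.0 kcal/mol or less are left uncalled.

The 4-chlorophenyl member comes to a barrier of 11.6 kcal/mol at B3LYP-D3(BJ)/def2-SVP, the 3-cyanophenyl member to one of 13.6 kcal/mol; the gap is 2.0 kcal/mol, and the lower barrier is the 4-chlorophenyl member's.

At ωB97M-V/def2-TZVP the barrier is 16.5 kcal/mol for the 4-chlorophenyl member and 18.0 kcal/mol for the 3-cyanophenyl member; the 4-chlorophenyl member's is the lower by 1.5 kcal/mol.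

Going from B3LYP-D3(BJ)/def2-SVP to ωB97M-V/def2-TZVP, the barrier of the 4-chlorophenyl member moves by +4.9 kcal/mol, that of the 3-cyanophenyl member by +4.4 kcal/mol; with its sign, as the 3-cyanophenyl member's barrier less the 4-chlorophenyl member's, the gap reads +2.0 kcal/mol and then +1.5 kcal/mol: a move of 0.5 kcal/mol.

Over 101 counted pairs, made of 97 reactions of this class, barriers move by 4.1 kcal/mol in the median, gaps by 0.4 kcal/mol, each taken without its sign; in eight of ten pairs the gap moves by 0.7 kcal/mol at most; of the 71 pairs whose gap is called at B3LYP-D3(BJ)/def2-SVP, the order at ωB97M-V/def2-TZVP is the same in 70, the reverse in none and too close to call in 1; the count takes in this pair too.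

As for a further pair of this class, the gap at ωB97M-V/def2-TZVP is estimated as the gap at B3LYP-D3(BJ)/def2-SVP, plus or minus 0.7 kcal/mol in eight cases of ten; the barriers themselves move at least twice as far: 4.1 kcal/mol in the median against 0.4 kcal/mol; these numbers leave aside how near either level comes to the truth.

For this pair the gap's move is 0.5 kcal/mol: within the 0.7 kcal/mol that covers eight cases of ten; the order of the two holds, with the 4-chlorophenyl member the lower at B3LYP-D3(BJ)/def2-SVP as at ωB97M-V/def2-TZVP.

How often such an estimate holds was counted on some computed cases of the class; for further cases it may hold less often.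

The members are compared by their boat transition states, and the chair ones are left out.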